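`CC[c:5]1o[cH:7][cH:3][cH:1]1.O=C[C:8](F)=[CH2:4]`

What does exchanging the ethyl group on C5 of the furan for a chlorine atom do to the barrier of its cycloaddition with the fluorinated enal, and what does the transition state show?

The ethyl member starts from `CC[c:5]1[cH:1][cH:3][cH:7]o1` and the chloro member from `Cl[c:5]1[cH:1][cH:3][cH:7]o1`, each with `[CH2:4]=[C:8](F)C=O`. On the furan, C5 and C7 are the two ring carbons bonded to oxygen; C5 bears the varied group and C7 bears a hydrogen. C1 stands next to C5, and C3 next to C7. In the enal, C8 bears the fluorine and the aldehyde group, and C4 is the methylene end. Two new bonds form, C5-C8 and C7-C4, and C1-C3 rises to a double bond, while C4-C8, C5-C1 and C3-C7 drop to single bonds. The varied group therefore sits directly on an atom that gains a bond. The reacting atoms form a ring of six atoms at the transition state, which in both members is endo, with the aldehyde carbonyl group s-cis to the reacting C4-C8 double bond.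

The forecaster mistakenly reasoned that a donor at C5 would concentrate the reactive character of the diene there and would prefer to pair C5 with C4; in fact such a donor makes the far end, C7, the more nucleophilic one. From that premise the forecaster reasoned that joining C5 to C8 would be the mismatched pairing, though it is the matched one. The forecaster thought that the ethyl group would act as a net donor and would sharpen that supposed mismatch. The forecaster argued that chlorine would polarize the diene less because inductive withdrawal would offset its lone-pair donation. The forecaster judged that a compact chlorine atom would tolerate close contact at the forming C5-C8 bond better than a freely rotating ethyl chain would. The forecaster expected the chloro member to have the lower barrier, and it guessed a definite size for the gap.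

Unless something else is named, an energy here is an electronic energy at ωB97M-V/def2-TZVP on geometries from B3LYP-D3(BJ)/def2-SVP in the gas phase, and a barrier is counted from the separated molecules. The blind forecast that the chloro member would have the lower barrier does not hold: the barrier in electronic energy above the separated molecules at ωB97M-V/def2-TZVP//B3LYP-D3(BJ)/def2-SVP in the gas phase for the ethyl member, 17.5 kcal/mol, is lower than that for the chloro member, 19.1 kcal/mol. As to the size of the gap, the blind forecast of 2.0 kcal/mol for the gap by which the chloro member would lie below the other, both barriers taken in electronic energy above the separated molecules at ωB97M-V/def2-TZVP//B3LYP-D3(BJ)/def2-SVP in the gas phase, came out 3.6 kcal/mol too large. Set side by side in the calculation, the barrier in electronic energy above the separated molecules at ωB97M-V/def2-TZVP//B3LYP-D3(BJ)/def2-SVP in the gas phase of the chloro member lies 1.6 kcal/mol above that of the ethyl member.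

Now the transition states. By bond order is meant the Wiberg bond order in the IAO basis, by charge the IAO charge, at B3LYP-D3(BJ)/def2-SVP. The varied group sits on C5. The next bonds to ask about are C5-C8 and C7-C4. C7-C4 is further along than C5-C8 at the transition state of the ethyl member, and C7-C4 is further along than C5-C8 at the transition state of the chloro member. The two members are about the same in the share of its change in bond order that C5-C8 has made, the share of its change in bond order that C7-C4 has made, the charge on C7, the charge on C8 and the charge on C4, all at the transition state. Along the path, the transition state is central in both members. At the atom that carries the varied group, the charge on C5 at the transition state of the ethyl member, 0.23 e, is more positive than that at the transition state of the chloro member, 0.16 e.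

The step ends in `CC[C@@]12C=C[C@@H](C[C@@]1(F)C=O)O2` for the ethyl member and in `O=C[C@@]1(F)C[C@H]2C=C[C@]1(Cl)O2` for the chloro member. For the step as a whole, the reaction energy in electronic energy between the separate, relaxed molecules of the two sides at ωB97M-V/def2-TZVP//B3LYP-D3(BJ)/def2-SVP in the gas phase for the ethyl member, -14.9 kcal/mol, and that for the chloro member, -15.6 kcal/mol, are about the same. For comparison, the barrier in electronic energy above the separated molecules at B3LYP-D3(BJ)/def2-SVP in the gas phase for the chloro member, 13.1 kcal/mol, is higher than that for the ethyl member, 10.7 kcal/mol.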